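`[N-:1]=[N+:6]=[O:9].CC(C)C[CH:5]=[CH2:4]>>CC(C)C[C@@H:5]1[N:1]=[N:6][O:9][CH2:4]1`

`[N-:1]=[N+:6]=[O:9].C1CC1[CH:5]=[CH2:4]>>C1CC1[C@@H:5]1[N:1]=[N:6][O:9][CH2:4]1`

Taken from left to right as drawn, the one reaction is a 1,3-dipolar cycloaddition of nitrous oxide to an alkene and so is the other.

One group separates the two reactions: isobutyl in the isobutyl member, cyclopropyl in the cyclopropyl member. On the left-hand side of each reaction stand two molecules: nitrous oxide, with N1, N6 and O9 in a row, and a terminal alkene with C4 as its methylene end and C5 as its substituted carbon. On the right-hand side stands one molecule, a five-membered ring of C5, N1, N6, O9 and C4. In both members O9-C4 and N1-C5 form, C4-C5 drops to a single bond, O9-N6 drops to a single bond, and the formal charges on N1 and N6 are gone. The changed group stands directly on C5, an atom whose bonds change, on both sides, and outside the ring on the right-hand side. The isobutyl group is joined there through its methylene carbon, with the branch point on the next carbon along; the cyclopropyl group is joined through one carbon of its three-membered ring.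

Either member's reaction energy is a difference between the separate, relaxed molecules of the two sides: right-hand side less left-hand side; the four numbers rest on the structures optimised at B3LYP-D3(BJ)/def2-SVP; two reaction energies within 1.0 kcal/mol of each other are too close to call; otherwise the more negative one is named as the lower; the four reaction energies are electronic energies, computed for the gas phase.

The isobutyl member's reaction energy at B3LYP/def2-SVP amounts to -3.6 kcal/mol, the cyclopropyl member's to -2.3 kcal/mol: a difference of 1.3 kcal/mol, and the isobutyl member lies lower.

For the reaction energy at B3LYP-D3(BJ)/def2-SVP the calculation returns -7.7 kcal/mol for the isobutyl member and -6.8 kcal/mol for the cyclopropyl member; the two differ by 0.9 kcal/mol: too close to call.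

Run the cyclopropyl member's reaction forwards and the isobutyl member's backwards, on paper: the energy of that exchange is the cyclopropyl member's reaction energy less the isobutyl member's.

The step from B3LYP/def2-SVP to B3LYP-D3(BJ)/def2-SVP changes the reaction energy of the isobutyl member by -4.1 kcal/mol and that of the cyclopropyl member by -4.5 kcal/mol; with its sign, the difference is +1.3 kcal/mol before and +0.9 kcal/mol after the change, 0.4 kcal/mol apart.

For 107 pairs from 124 reactions of the class, one reaction energy shifts by 5.0 kcal/mol and a pair's difference by 0.5 kcal/mol (median sizes); in eight pairs out of ten the difference changes by 0.8 kcal/mol at most; of 79 pairs with a lower member at B3LYP/def2-SVP, that member is still the lower at B3LYP-D3(BJ)/def2-SVP in 71, the other one in none, and the call is too close in 8; that count includes this pair.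

In the case of one more pair from this class, take the difference at B3LYP-D3(BJ)/def2-SVP to be its value at B3LYP/def2-SVP: within 0.8 kcal/mol of that value eight times out of ten; of the 79 ranked pairs the ranking survives in 71; for a single reaction energy the median shift is 5.0 kcal/mol, two times the difference's 0.5 kcal/mol or more; what is measured is the change of level, not the error of either level.

This pair's own difference changes by 0.4 kcal/mol between the two settings, within the rule's 0.8 kcal/mol; at B3LYP/def2-SVP the lower reaction energy belongs to the isobutyl member; at B3LYP-D3(BJ)/def2-SVP the call is too close.

How often such an estimate holds was counted on some computed cases of the class; for further cases it may hold less often.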